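`c1ccc([C:1]([CH:9]=[CH2:4])=[N+:2]=[N-:6])cc1`

A phenyl ring and a vinyl group sit on the same carbon, C1, and that carbon also carries the diazo group: `c1ccc([C:1]([CH:9]=[CH2:4])=[N+:2]=[N-:6])cc1>>c1ccc([C:1]2=[CH:9][CH2:4][N:6]=[N:2]2)cc1`. The step drawn here, read from left to right, is a 1,5-electrocyclisation of a vinyldiazo compound to a 3H-pyrazole. In the vinyl group, C9 bears one hydrogen and is doubly bonded to C4, a methylene end with two hydrogens. The diazo group runs from C1 through N2, drawn with the positive charge, to the outer nitrogen N6, drawn with the negative charge. The chain C4, C9, C1, N2, N6 has five atoms, and the new bond C4-N6 joins its two ends. C4-C9 drops to a single bond and C9-C1 rises to a double bond. The link from the diazo carbon to the inner nitrogen is drawn double on the left and single on the right. What is new on the right is a five-membered ring with no formal charges, in which C4 bears N6 beside its two hydrogens. The geometries come from B3LYP-D3(BJ)/def2-SVP; the barriers, electronic energies in the gas phase, count from the reactant at its lowest located minimum. At B3LYP/def2-SVP this step's barrier is 24.1 kcal/mol, at B3LYP-D3(BJ)/def2-SVP 23.7 kcal/mol: a move by -0.4 kcal/mol. The class's own record, 65 steps computed alike: a median move of -0.3 kcal/mol, eight of ten from -0.7 kcal/mol to -0.1 kcal/mol: this step lies inside that span. A small median move, -0.3 kcal/mol: the allowance is what to mind; the barrier at B3LYP-D3(BJ)/def2-SVP of a next step computed alike is estimated by its barrier at B3LYP/def2-SVP with the class's median added, give or take 0.4 kcal/mol: it held in eight of ten or more of these steps. This step's own barriers, 24.1 kcal/mol at B3LYP/def2-SVP and 23.7 kcal/mol at B3LYP-D3(BJ)/def2-SVP, differ by 0.4 kcal/mol; with the median added the sum reads 23.8 kcal/mol and misses by 0.1 kcal/mol: within the allowance. The 65 steps counted include this step.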